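Which groups sit on or next to the reacting atoms of `CO[C:6]1=[N:4][C@H:9](OC(F)(F)F)[CH2:7]1>>CO[C:6](/[N:4]=[CH:9]\OC(F)(F)F)=[CH2:7]`? C6 bears a methoxy group through its oxygen. C9 bears a trifluoromethoxy group, also through oxygen, and one hydrogen. C7 is a methylene carbon with two hydrogens, bonded to C6 and C9 in the reactant. N4 is bonded to C6 and C9 alone.

As drawn, from left to right, this step is a four-electron ring opening of a 1-azetine.

What does the reactant look like as a whole? `CO[C:6]1=[N:4][C@H:9](OC(F)(F)F)[CH2:7]1` is a four-membered ring of one nitrogen and three carbons. Read round the ring, the atoms run C6, N4, C9, C7 and back to C6. C6 and N4 are joined by a double bond, and the other three ring bonds are single. C9 is a stereocentre as drawn, with four different neighbours: N4, C7, the oxygen of the trifluoromethoxy group and a hydrogen.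

Which bond is cut? C7-C9 breaks. This is the ring bond between the methylene carbon and the carbon that bears the trifluoromethoxy group, and it shares no atom with C6-N4. The breaking of this one bond opens the ring. No pair of atoms that stands apart in the reactant is bonded in the product.

What becomes of the other three ring bonds? C7-C6 rises to a double bond. N4-C9 rises to a double bond. C6-N4 drops to a single bond. The one double bond of the reactant is thus replaced by two double bonds in the product, joined through a single bond.

What is the product, then? `[CH2:7]=[C:6](/[N:4]=[CH:9]\OC(F)(F)F)OC` is an open chain that runs C7, C6, N4, C9. C7 stands at one end as a methylene group doubly bonded to C6. C9 stands at the other end, doubly bonded to N4, and it is a stereocentre no longer. The methoxy group stays on C6 and the trifluoromethoxy group stays on C9. C7 keeps both its hydrogens, and C9 keeps its hydrogen.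

How far a bond has come means the share that it has made of its change in Wiberg bond order between the path's two ends; energies are electronic, at B3LYP-D3(BJ)/def2-SVP, in the gas phase, counted from the minimum at the reactant end of the path. The step has a barrier of 42.4 kcal/mol and a reaction energy of +2.3 kcal/mol. The saddle point has C7-C9 at 2.24 Å (bond order 0.47).

The 284 steps of its class, computed alike, have a median of 46% for how far the breaking bond has come at the saddle point, and eight of ten lie between 44% and 50%; here it is 58%: this step lies over the upper end of that span. Of these steps the half with a reaction energy of -6.2 kcal/mol or under has its saddle points at a median of 45%, the other half at 47%: in this class the bonds have come less far at the saddle points of the more downhill steps; this step is of the less downhill half. The 87 classes computed alike, cut in three by their median reaction energies: in the most downhill third (-107.9 kcal/mol to -31.5 kcal/mol) the classes' saddle points lie at a median of 27%, in the middle third at 39%, in the third at the uphill end (-9.5 kcal/mol to +39.7 kcal/mol) at 51%; this step's class, at -6.2 kcal/mol, is of the last third; for related steps textbooks know this direction, the more downhill the earlier the saddle point, as the Hammond postulate. Eight of ten or more of the steps of this step's class keep within 4 points of its median; allow for as much on a next step of the class; less far the more downhill that next step is.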